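`C[Si-:5](C)[S@@H+:9]CCc1cc(F)cc(F)c1`

Si5-H9 has to be made and S9-H9 has to be broken in `C[Si-:5](C)[S@@H+:9]CCc1cc(F)cc(F)c1>>C[SiH:5](C)[S:9]CCc1cc(F)cc(F)c1`. The step drawn here, read from left to right, is a shift of a hydrogen from sulfur to silicon in the Lewis adduct of a silylene with a single thiol molecule, the second half of the insertion into the S-H bond, computed in the gas phase.

Note to self, reading the left side atom by atom: Si5 carries two methyl groups and a formal negative charge, and it is joined to S9. S9 carries a formal positive charge, holds H9, and also holds a two-carbon chain that ends in a six-membered benzene ring with two fluorine atoms on it. The two methylene carbons of the chain link S9 to the ring. On the right side both formal charges are gone. Si5 now holds the former H9, its two methyl groups and S9, and S9 holds Si5 and the chain. Si5 has three neighbours on the left and four on the right, and S9 goes from three to two. Counting what is drawn, one bond forms and one bond breaks, both to H9. Si5 and S9 are joined by a single line on both sides of the drawing, and the ring and chain are drawn alike on both sides. H9 is the one atom that changes its partner, so the notes stay on three atoms: Si5, S9 and H9.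

Conventions for these notes: here the level is B3LYP-D3(BJ)/def2-SVP in the gas phase, energies are told in electronic energy and a barrier is measured from the minimum at the reactant end of the path, save where something else is named. For bonds, bond orders are Wiberg bond orders in the IAO basis.

The atom to watch is H9: at 3% of the stretch of the path in which the bonds change, the electronic energy at B3LYP-D3(BJ)/def2-SVP in the gas phase is 3.6 kcal/mol above the minimum at the reactant end of the path, with Si5-H9 at 2.42 Å (bond order 0.05), S9-H9 at 1.37 Å (0.91).

Where does the transition state lie? The transition state comes at 69% of the stretch of the path in which the bonds change. How long are Si5-H9 and S9-H9 at that point? At 69% of the stretch of the path in which the bonds change, the electronic energy at B3LYP-D3(BJ)/def2-SVP in the gas phase is 6.9 kcal/mol above the minimum at the reactant end of the path, with Si5-H9 at 1.67 Å (bond order 0.54), S9-H9 at 1.66 Å (0.41). How much of the change in bond order have the two bonds made at the transition state? The two forming and breaking bonds have made 60% of their change in bond order at the transition state, on average: by that measure (under 40% early, over 60% late) it is central; where it lies on the way, in per cent of the stretch, is another measure.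

How high is the climb from the reactant end to the transition state? The calculation gives a 6.9 kcal/mol barrier in electronic energy above the minimum at the reactant end of the path at B3LYP-D3(BJ)/def2-SVP in the gas phase. Beside it the calculation places an 11.5 kcal/mol barrier in electronic energy above the minimum at the reactant end of the path at ωB97M-V/def2-TZVP//B3LYP-D3(BJ)/def2-SVP in the gas phase. The path runs in one stage.

Then the atom to watch is H9 again: at 92% of the stretch of the path in which the bonds change, the electronic energy at B3LYP-D3(BJ)/def2-SVP in the gas phase is 2.6 kcal/mol above the minimum at the reactant end of the path, with Si5-H9 at 1.52 Å (bond order 0.80), S9-H9 at 1.99 Å (0.14).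

The point at 92% of that stretch is not the path's end: its energy stands 58.9 kcal/mol above the minimum at the product end of the path. In the calculation the step has a reaction energy that comes to -56.3 kcal/mol in electronic energy between the minima at the two ends of the path at B3LYP-D3(BJ)/def2-SVP in the gas phase.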